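Which bonds change when a carbon bearing one hydrogen and a formal negative charge meets methane, and what barrier does that step carry? In `[H]/[C-:3]=[N+:5](\N)C(N)=O.[CH4:9]>>NC(=O)[N:5](N)[CH2:3][CH3:9]`, the reacting carbon C3 carries one hydrogen and a formal negative charge, and its neighbour N5 carries a formal positive charge, an amino group and a carbamoyl group. This step is classed by the bonds that change in it: a carbon-carbon bond forms, a carbon-hydrogen bond forms, a carbon-hydrogen bond breaks and a carbon-nitrogen double bond becomes a single bond; the other members are steps that start from two molecules, taken from a public data set and computed anew, that share this pattern. The class takes in which changing bonds share an atom and leaves out all else in a structure; in size the members go up to 10 non-hydrogen atoms. One molecule is neutral overall: C3 is joined to N5 by a double bond, and the two formal charges sit on these adjacent atoms. The carbonyl carbon of the carbamoyl group is bonded directly to N5 and bears a second amino group. The partner is methane, whose carbon C9 carries four hydrogens, H9 among them. C3 is the atom that receives both H9 and C9. C9-H9 breaks. C3-H9 forms. C3-C9 forms. C3-N5 drops to a single bond. At the saddle point C3, H9 and C9 form a three-membered ring of reacting atoms, and N5 lies outside that ring. The product, `[CH3:9][CH2:3][N:5](N)C(N)=O`, carries a new ethyl group on N5: C3 now bears two hydrogens, the former H9 among them, and C9, which has three hydrogens left, and the formal charges are gone. In this class two molecules meet at the saddle point; its barriers here are measured from the separated molecules, at B3LYP-D3(BJ)/def2-SVP, on that level's own geometries and harmonic frequencies, each gas ideal at 1 atm, 298.15 K. To reach a free energy of activation the electronic barrier is corrected for zero-point energy, for thermal enthalpy and, through minus the temperature times its change, for entropy. In free energy the barrier of this step reads 30.3 kcal/mol, in electronic energy 21.3 kcal/mol: they differ by the correction, +9.0 kcal/mol. Taken alone the entropy term amounts to +9.4 kcal/mol; joining two freely moving molecules into one unit at the saddle point trades translation and rotation for vibration. +9.3 kcal/mol is the median correction over 38 of the class's steps, and +7.8 kcal/mol to +10.6 kcal/mol holds four in five of them; the step told here lies inside that range. With only the electronic barrier of a further step in hand: add 9.3 kcal/mol, keep 1.5 kcal/mol as margin; at least four of five counted steps lay inside. The rule's answer for this step is 30.6 kcal/mol, the calculated barrier 30.3 kcal/mol; they part by 0.3 kcal/mol: inside the margin.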